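`C=C[N:1]=[N+:2]=[N-:9].C[C:7](C1CCC1)=[CH2:5]`

How does the barrier of the ring closure between an organic azide and one alkene respond when the group on N1 is exchanged, and which other computed quantity changes from member to member along with it?

The one position that varies is the group on N1, and four groups are tried there: vinyl, cyanomethyl, ethyl and allyl. The partner is the same in all four members, `[CH2:5]=[C:7](C)C1CCC1`, with its double bond between C7 and C5. The vinyl member stands for the shared reaction: `C=C[N:1]=[N+:2]=[N-:9].C[C:7](C1CCC1)=[CH2:5]>>C=C[N:1]1[N:2]=[N:9][CH2:5][C@@:7]1(C)C1CCC1`. Two bonds form in every member, N1-C7 and N9-C5. The C7-C5 double bond drops to a single bond, and N1-N2 drops to a single bond as well. The reacting atoms N1, N2, N9, C5 and C7 form a ring of five atoms at the transition state in all four members. The atoms that take up the new bonds are also the same throughout: N1 bonds to C7, the alkene carbon that carries a methyl group and a cyclobutyl ring, and the terminal nitrogen N9 bonds to the methylene end C5.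

What differs sits directly on a reacting atom: the varied group is attached to N1, the atom that takes up the bond to C7. As drawn, the four azides fall into two groups. In `C=C[N:1]=[N+:2]=[N-:9]` the carbon on N1 is itself part of a carbon-carbon double bond. In the other three the carbon on N1 is a methylene, and the next carbon along belongs to a cyano group in `N#CCN=[N+]=[N-]`, a methyl group in `CCN=[N+]=[N-]`, and a terminal carbon-carbon double bond in `C=CCN=[N+]=[N-]`.

Three questions are open. How high is the barrier for each group? Does the energy of the whole reaction change from member to member along with it? And what do the transition states look like, in bond lengths and in charges?

For the energies, unless something else is named, an energy here is an electronic energy at ωB97M-V/def2-TZVP on geometries from B3LYP-D3(BJ)/def2-SVP in the gas phase and a barrier is counted from the separated molecules. The calculation ranks the four members in rising order of the barrier in electronic energy above the separated molecules at ωB97M-V/def2-TZVP//B3LYP-D3(BJ)/def2-SVP in the gas phase: the cyanomethyl member, 18.0 kcal/mol; the vinyl member, 19.7 kcal/mol, and the allyl member, 20.5 kcal/mol, and the ethyl member, 20.6 kcal/mol, about the same. The series covers a range of 2.6 kcal/mol between the lowest and the highest value of the barrier in electronic energy above the separated molecules at ωB97M-V/def2-TZVP//B3LYP-D3(BJ)/def2-SVP in the gas phase in the series.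

The first quantity to set beside these barriers is the reaction energy. For the same four members, the calculation has in rising order of the reaction energy in electronic energy between the separate, relaxed molecules of the two sides at ωB97M-V/def2-TZVP//B3LYP-D3(BJ)/def2-SVP in the gas phase: the cyanomethyl member, -33.5 kcal/mol; the vinyl member, -31.9 kcal/mol, and the allyl member, -31.6 kcal/mol, about the same; the ethyl member, -29.9 kcal/mol.

The second quantity lies at the transition state itself. Here the charges are IAO charges and the bond orders are of Wiberg's kind, in the IAO basis, at B3LYP-D3(BJ)/def2-SVP. Where on the path does that point stand? The transition state is early in all four members. Which of the two new bonds is the shorter one in each member? In the optimised structures, N9-C5 at the transition state of the vinyl member, 2.11 Å, is shorter than N1-C7, 2.24 Å, and N1-C7 at the transition state of the cyanomethyl member, 2.26 Å, is longer than N9-C5, 2.10 Å. For the two remaining groups, N1-C7 at the transition state of the ethyl member, 2.20 Å, is longer than N9-C5, 2.11 Å, and N9-C5 at the transition state of the allyl member, 2.11 Å, is shorter than N1-C7, 2.21 Å.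

The last quantity is the charge on the two nitrogen atoms that take up the new bonds. Does the group on N1 show up in the charge of the atom that bears it? The calculation places the members in rising order of the charge on N1 at the transition state: the cyanomethyl member, -0.25 e, and the allyl member, -0.23 e, and the ethyl member, -0.23 e, about the same; the vinyl member, -0.20 e. And N9, the terminal nitrogen that bonds to C5? The members then stand in rising order of the charge on N9 at the transition state: the ethyl member, -0.19 e, and the allyl member, -0.18 e, about the same; the cyanomethyl member, -0.15 e, and the vinyl member, -0.14 e, about the same.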